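`O=[C:8]([CH:7]=[N+:1]=[N-:5])[CH2:2]CC(F)F`

The bonds at stake are C2-C7, which has to be made, and C2-C8 and C7-N1, which have to be broken, in the reaction as drawn: `O=[C:8]([CH:7]=[N+:1]=[N-:5])[CH2:2]CC(F)F>>[N:5]#[N:1].O=[C:8]=[CH:7][CH2:2]CC(F)F`. The step drawn here, read from left to right, is a Wolff rearrangement. The left side holds one molecule, an open-chain diazo ketone. Its carbonyl carbon C8 bears a doubly bonded oxygen and two carbon neighbours, C7 and the methylene carbon C2. C7 carries one hydrogen and is doubly bonded to N1, and N1 is doubly bonded to the terminal N5; as drawn, N1 has a formal positive charge and N5 a formal negative charge. From C2 the chain runs through a second methylene carbon to a carbon that bears two fluorines and one hydrogen. The right side holds two molecules. One is molecular nitrogen, made up of N1 and N5, in which N1-N5 rises to a triple bond. The other is a ketene, in which C8 has two neighbours, the oxygen and C7, and C8-C7 rises to a double bond. C2 passes from C8 to C7 and brings its chain with it, and C7 in the ketene bears C2, C8 and one hydrogen. Electronic energies in the gas phase are used throughout; the geometries come from B3LYP-D3(BJ)/def2-SVP and stay the same at both levels; by reaction energy is meant the difference between the separate, relaxed molecules of the two sides. For this step the calculation gives a reaction energy of -23.2 kcal/mol at B3LYP/def2-SVP and of -20.0 kcal/mol at B3LYP-D3(BJ)/def2-SVP; that is a shift of +3.2 kcal/mol. Within the class, over 110 counted steps, the shift has a median of +3.0 kcal/mol, eight of ten from +2.1 kcal/mol to +3.8 kcal/mol; this step is among those counted and lies inside that span. On a further step of the class, the class's rule gives its reaction energy at B3LYP-D3(BJ)/def2-SVP as the one at B3LYP/def2-SVP plus 3.0 kcal/mol; the margin is 0.9 kcal/mol (how far the span above reaches from its median); the margin tells how well the one level can stand in for the other in this class, not how accurate either is. For this step the rule yields -23.2 kcal/mol plus 3.0 kcal/mol, that is -20.2 kcal/mol; at B3LYP-D3(BJ)/def2-SVP the calculation gives -20.0 kcal/mol; 0.2 kcal/mol apart, inside the margin. B3LYP-D3(BJ)/def2-SVP puts this step's reaction energy too high: on the same geometries ωB97M-V/def2-TZVP gives -32.2 kcal/mol.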